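`CCOC(=O)/[CH:9]=[CH:7]/[CH2:1][N+:5](C)(C)[O-:8]>>CCOC(=O)[C@H:9]([CH:7]=[CH2:1])[O:8][N:5](C)C`

`C[N+:5](C)([O-:8])[CH2:1]/[CH:7]=[CH:9]/c1cccc(F)c1>>C[N:5](C)[O:8][C@@H:9](c1cccc(F)c1)[CH:7]=[CH2:1]`

Taken from left to right as drawn, each of the two reactions is a [2,3]-Meisenheimer rearrangement of an allylic amine oxide.

Same core in both reactions: a three-carbon chain C1, C7, C9, with N5 on the methylene carbon C1, and N5 bearing two methyl groups and O8. Left-hand side, for the ethoxycarbonyl member and the 3-fluorophenyl member alike: one molecule with a formal plus charge on N5, a formal minus charge on O8, and a double bond between C9 and C7. Right-hand side: one uncharged molecule, with N5 and C9 linked through O8. C9-O8 forms and C1-N5 breaks. C9-C7 drops to a single bond and C7-C1 rises to a double bond, which leaves a terminal vinyl group on C9. On the right, C9 is a stereocentre carrying hydrogen, O8, C7 and the varied group.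

That varied group is the one change between members. The ethoxycarbonyl member has an ester group, attached through its carbonyl carbon. The 3-fluorophenyl member has a benzene ring, attached through a ring carbon, with fluorine meta to that carbon. On both sides the group is bonded directly to C9, an atom whose bonds change, and C9 is next to C7. On the left, three bonds separate the group from C1.

The structures of reactants and products were optimised once, in the gas phase, and both media use them; which member has the lower, that is the more negative, reaction energy is said only for differences above 1.0 kcal/mol; what is compared throughout is the electronic reaction energy at B3LYP-D3(BJ)/def2-SVP; a reaction energy is, for both members, the difference between the reactant and the product, each at its lowest located minimum, left-hand side subtracted from right-hand side.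

Taken in the gas phase, the reaction energy is -13.9 kcal/mol in the ethoxycarbonyl member's case and -12.6 kcal/mol in the 3-fluorophenyl member's; the difference comes to 1.3 kcal/mol, and the lower value belongs to the ethoxycarbonyl member.

In a conductor-like polarizable continuum model of toluene, -9.7 kcal/mol is computed as the reaction energy of the ethoxycarbonyl member, -8.6 kcal/mol as that of the 3-fluorophenyl member; the difference comes to 1.1 kcal/mol, and the lower value belongs to the ethoxycarbonyl member.

On paper, the 3-fluorophenyl member's reaction forwards and the ethoxycarbonyl member's backwards add up to an exchange, whose energy is the 3-fluorophenyl member's reaction energy less the ethoxycarbonyl member's.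

From the gas phase to the conductor-like model of toluene, +4.2 kcal/mol is the shift of the ethoxycarbonyl member's reaction energy and +4.0 kcal/mol that of the 3-fluorophenyl member's; the difference was +1.3 kcal/mol and becomes +1.1 kcal/mol: a change of 0.2 kcal/mol.

For 128 counted pairs from 81 reactions of the class, signs aside, the median is 3.6 kcal/mol for a reaction energy's shift and 0.4 kcal/mol for a difference's change, and 0.7 kcal/mol bounds the change in eight pairs out of ten; ranking is possible in the gas phase for 81 pairs: in the conductor-like model of toluene the ranking comes out the same in 77, opposite in none, too close to call in 4; the pairs counted for the class include this pair.

For a pair of the class that was not counted, the difference in the conductor-like model of toluene can be put equal to the one in the gas phase, a rule that is off by 0.7 kcal/mol or less eight times out of ten; the lower member stays the lower in 77 of 81 pairs that can be ranked; single reaction energies are shifted at least twice as much, 3.6 kcal/mol against 0.4 kcal/mol in the median; what is measured is the change of medium, not the error of the continuum model.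

For this pair the rule is off by 0.2 kcal/mol, a miss within the 0.7 kcal/mol that covers eight pairs in ten; the ranking is the same both times: the ethoxycarbonyl member lies lower in the gas phase and in the conductor-like model of toluene.

How often such an estimate holds was counted on some computed cases of the class; for further cases it may hold less often.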